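`C[C:5]#[N+:4][C-:9](c1ccc(Br)cc1)[CH:2]=[CH2:6]`

Which bonds have to be made and broken among C5, N4, C9, C2 and C6 can be read from `C[C:5]#[N+:4][C-:9](c1ccc(Br)cc1)[CH:2]=[CH2:6]>>C[C:5]1=[N:4][C:9](c2ccc(Br)cc2)=[CH:2][CH2:6]1`. As drawn, from left to right, this step is a 1,5-electrocyclisation of a C-vinyl nitrile ylide. C5-C6 is the one bond to make, a new single bond between two carbons that share no bond in the reactant. No bond has to be broken outright, as the other changes are changes of bond order between atoms that stay bonded to each other.

The reactant, `[CH2:6]=[CH:2][C-:9]([N+:4]#[C:5]C)c1ccc(Br)cc1`, is an open chain of five reacting atoms, running C5, N4, C9, C2, C6. C5 is the carbon at the far end of the triple bond to N4, and it carries a methyl group. N4 bears the formal positive charge and has no further substituent. C9 bears the formal negative charge, and its third bond goes to a para-bromophenyl group. C2 carries one hydrogen and is double-bonded to C6, the methylene end of the vinyl group. The methyl group and the para-bromophenyl group stand on the two carbons C5 and C9, and neither group has a bond on the list of changes.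

Closing C5-C6 joins the two ends of the chain. C5-N4 drops to a double bond, C2-C6 drops to a single bond, and C9-C2 rises to a double bond. The product, `C[C:5]1=[N:4][C:9](c2ccc(Br)cc2)=[CH:2][CH2:6]1`, is a neutral five-membered ring holding one nitrogen, with both formal charges gone. C6 is now a ring methylene between C5 and C2.

Barriers from the reactant at its lowest located minimum, in electronic energy, in the gas phase, on geometries optimised at B3LYP-D3(BJ)/def2-SVP. The barrier of this step: 11.4 kcal/mol at B3LYP-D3(BJ)/def2-SVP; 10.7 kcal/mol at B3LYP-D3(BJ)/def2-TZVP; the move, -0.7 kcal/mol. In its class, 66 steps computed alike, the same change comes to -0.7 kcal/mol in the median and to between -1.2 kcal/mol and -0.5 kcal/mol in eight of ten: this step lies inside that span. A next step of this class computed alike: its barrier at B3LYP-D3(BJ)/def2-SVP plus the class's median, give or take 0.5 kcal/mol, is what to expect at B3LYP-D3(BJ)/def2-TZVP: it held in eight of ten or more of these steps. For this step the sum is 10.7 kcal/mol and the barrier at B3LYP-D3(BJ)/def2-TZVP 10.7 kcal/mol: 0.0 kcal/mol apart, within the allowance; without the median added the miss is 0.7 kcal/mol; this step is one of the 66 steps counted.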